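`O=[C:4](O)[NH:2]C[N:9]=[O:3]`

A: Take the groups as drawn. N2 carries a hydrogen, a methylene carbon and the carbon C4. C4 bears a carbonyl oxygen and a hydroxyl group. The methylene carbon links N2 to the nitroso group, which is N9 doubly bonded to O3. The reaction as drawn is `O=[C:4](O)[NH:2]C[N:9]=[O:3]>>O=[C:4](O)[O:3][N:9]1C[NH:2]1`.

B: And the right-hand side?

A: The product has a three-membered ring of two nitrogens and the methylene carbon. O3 now links C4 to N9, and N2 keeps its hydrogen. So N2-N9 forms, C4-O3 forms, N2-C4 breaks, and N9-O3 drops to a single bond.

B: Which atoms should I watch?

A: N2, N9, O3 and C4 carry all the changes. The methylene carbon stays bonded to both nitrogens, and the carbonyl oxygen and the hydroxyl group stay on C4.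

B: What would someone expect from the structures alone?

A: The forecaster mistook N2 for the best nucleophile in the molecule, though conjugation with the carbonyl makes this nitrogen a poor one, and reasoned that N9 would be a good electrophile. It reasoned that N2 would attack N9 at the outset, and that O3 would then become more nucleophilic.

B: And the carbon C4?

A: The forecaster expected O3 to attack C4 next. N2-C4 should give way only then, because a carboxyl carbon would gain its new partner before losing the old one. The forecaster concluded that C4-O3 would change earlier than N2-C4. From the structures one would expect the path to run in two stages. Ring formation would come first and an acyl shift would come second.

B: Where would the saddle sit?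

A: The forecaster argued that the three-membered ring and the lost amide-type linkage would make the product costly. The transition state should then resemble the product and lie late. The forecaster guessed a value for the barrier from those same costs.

B: Now the calculation. What are the terms?

A: Unless something else is named, an energy here is an electronic energy at B3LYP-D3(BJ)/def2-SVP in the gas phase, and a barrier is counted from the minimum at the reactant end of the path. For the bonds, by bond order is meant the Wiberg bond order in the IAO basis, by charge the IAO charge.

B: Where on the path is the transition state?

A: The transition state comes at 46% of the stretch of the path in which the bonds change. Now the three bonds N2-N9, C4-O3 and N2-C4. At 46% of the stretch of the path in which the bonds change the electronic energy at B3LYP-D3(BJ)/def2-SVP in the gas phase is 77.4 kcal/mol above the minimum at the reactant end of the path, with N2-N9 at 1.58 Å (bond order 0.80), C4-O3 at 1.80 Å (0.43), N2-C4 at 1.59 Å (0.70). The blind forecast that the transition state would be late does not hold: judged by how far the bond changes have come, the transition state is central.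

B: How high is that saddle, stated as a barrier?

A: The calculation yields a barrier of 77.4 kcal/mol in electronic energy above the minimum at the reactant end of the path at B3LYP-D3(BJ)/def2-SVP in the gas phase. Beside it stands a barrier of 73.6 kcal/mol in electronic energy above the minimum at the reactant end of the path at ωB97M-V/def2-TZVP//B3LYP-D3(BJ)/def2-SVP in the gas phase. The blind forecast of 45.0 kcal/mol for the barrier in electronic energy above the minimum at the reactant end of the path at B3LYP-D3(BJ)/def2-SVP in the gas phase lies 32.4 kcal/mol under the calculated value.

B: Do the bonds change together or one after the other?

A: Along the path N2-N9 changes before C4-O3, and along the path N2-N9 changes before N2-C4.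

B: And where does each of them reach the middle of its change?

A: N2-N9 reaches half of its change at 33% of the stretch of the path in which the bonds change. Next, C4-O3 reaches half of its change at 52% of that stretch. For the bond that breaks, N2-C4 reaches half of its change at 57% of that stretch.

B: What of the sequence of the two bonds at C4?

A: The blind forecast that C4-O3 would change before N2-C4 along the path stays open: the calculation does not settle it.

B: And the overall shape of the path?

A: The forecast that the path would run in two stages does not hold: the path runs in one stage.

B: What do the three bonds look like at the far edge of the stretch?

A: At 99% of the stretch of the path in which the bonds change the electronic energy at B3LYP-D3(BJ)/def2-SVP in the gas phase is 47.7 kcal/mol above the minimum at the reactant end of the path, with N2-N9 at 1.45 Å (bond order 1.00), C4-O3 at 1.40 Å (0.92), N2-C4 at 2.22 Å (0.07). At 99% of that stretch the path is not yet at its end: the energy there lies 16.4 kcal/mol above the minimum at the product end of the path. The calculation finds a reaction energy in electronic energy between the minima at the two ends of the path at B3LYP-D3(BJ)/def2-SVP in the gas phase that comes to 31.3 kcal/mol.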